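The bonds to make and break can be read from `CN(C)C(=O)[C:3](=[CH2:9])[CH2:8][O:2][S@@:5](C)=O>>CN(C)C(=O)[C:3]([CH2:9][S:5](C)(=O)=[O:2])=[CH2:8]`: C9-S5 forms and C8-O2 breaks. The step drawn here, read from left to right, is a [2,3] rearrangement of an allyl sulfinate to an allyl sulfone. The reactant is an open-chain molecule with no formal charge as drawn. C8 and C9 are the two ends of its allyl unit, and C3 stands between them. C3 carries a dimethylamide group through the carbonyl carbon, a double bond to the methylene end C9, and a single bond to C8. C8 is a methylene carbon joined to O2, and O2 is joined to S5. Besides O2, S5 carries a methyl group and a second oxygen, drawn doubly bonded, and it is drawn as a stereocentre. At the saddle point the reacting atoms form a ring of five atoms. In the sulfone, S5 is bonded to C9, and O2-S5 rises to a double bond, leaving S5 with two doubly bonded oxygens and no stereocentre. C3-C8 rises to a double bond, and C9-C3 drops to a single bond, with C8 as the new methylene end. Geometries from B3LYP-D3(BJ)/def2-SVP; on them electronic energies in the gas phase, barriers from the reactant at its lowest located minimum. At B3LYP/def2-SVP this step's barrier is 31.8 kcal/mol, at B3LYP-D3(BJ)/def2-SVP 32.1 kcal/mol: a move by +0.3 kcal/mol. Computed alike, 98 steps of its class show a median move of -1.2 kcal/mol; between -2.2 kcal/mol and +0.3 kcal/mol fall eight of ten moves: this step lies at the upper edge of that span. A median move of -1.2 kcal/mol is less than the scatter around it: the allowance counts for more than the median; for a next step computed alike, put the B3LYP-D3(BJ)/def2-SVP barrier at the B3LYP/def2-SVP barrier plus the class's median, allowance 1.5 kcal/mol: in the class itself that held for eight of ten or more of the steps. Left as they are, this step's two barriers are 0.3 kcal/mol apart; after the median is added the sum, 30.6 kcal/mol, stands 1.5 kcal/mol away, within the allowance; here the barrier at B3LYP/def2-SVP taken as it is lies nearer than the sum. This step is itself among the 98 steps counted.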